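Start with the groups at the reacting atoms of `CC[C:3]#[N+:2][O-:7].O=C1CC[CH:8]=[C:6]1Br>>CC[C:3]1=[N:2][O:7][C@@:6]2(Br)C(=O)CC[C@@H:8]12`: an ethyl group sits on C3, a bromine sits on C6, and C8 carries one hydrogen. As drawn, from left to right, this step is a 1,3-dipolar cycloaddition of a nitrile oxide to an alkene.

What is the nitrile oxide, `CC[C:3]#[N+:2][O-:7]`, as drawn? It is a chain of three atoms, C3, N2 and O7, with C3 triply bonded to N2, a formal positive charge on N2 and a formal negative charge on O7. The ethyl group stands at the C3 end.

And the alkene, `O=C1CC[CH:8]=[C:6]1Br`? It is a five-membered ring ketone. Walk round the ring and you meet the carbonyl carbon, two methylene groups, C8 and C6, with the double bond C8-C6 inside the ring. So C6 stands directly next to the carbonyl carbon, and C8 stands next to a methylene group.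

Which bonds must change? Two bonds form. C3-C8 is a new bond from the ethyl-bearing end of the chain to the ring carbon with the hydrogen. O7-C6 is a new bond from the oxygen to the ring carbon with the bromine. C3-N2 drops to a double bond, and C8-C6 drops to a single bond.

What do you find new in the product, `CC[C:3]1=[N:2][O:7][C@@:6]2(Br)C(=O)CC[C@@H:8]12`? A new ring closes through C3, N2, O7, C6 and C8, and it shares C8-C6 with the ketone ring. C6 now bears O7 beside its bromine, C8 bears C3 beside its hydrogen, and N2 and O7 carry no formal charge.

Electronic energies in the gas phase, barriers from the separated molecules; both levels on geometries from B3LYP-D3(BJ)/def2-SVP. This step's barrier is 16.9 kcal/mol at B3LYP/def2-SVP and 8.6 kcal/mol at B3LYP-D3(BJ)/def2-SVP: it moves by -8.3 kcal/mol. The class's own record, 1,453 steps computed alike: a median move of -7.7 kcal/mol, eight of ten from -9.1 kcal/mol to -6.3 kcal/mol: this step lies inside that span. The barrier at B3LYP/def2-SVP with the class's median added came within 1.4 kcal/mol of the barrier at B3LYP-D3(BJ)/def2-SVP in eight of ten or more of these steps: allow for as much on a next step of the class. This step's own sum, 9.2 kcal/mol, misses its barrier at B3LYP-D3(BJ)/def2-SVP by 0.6 kcal/mol: within the allowance.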